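A: When the ring opens, one bond breaks and two alkenes can come out: how high is the barrier to each?

B: Draw both paths before any answer.

A: The E-alkene path runs `COC(OC)[C@@H:2]1[C:8](=O)[C:5](C)=[C:1]1C>>COC(OC)/[CH:2]=[C:1](\C)[C:5](C)=[C:8]=O`, and the Z-alkene path runs `COC(OC)[C@H:2]1[C:8](=O)[C:5](C)=[C:1]1C>>COC(OC)/[CH:2]=[C:1](/C)[C:5](C)=[C:8]=O`. The two drawings of the reactant are mirror images, but either enantiomer can take either path.

B: Read the ring for me.

A: It has four carbon atoms. C8 carries the carbonyl oxygen, C5 and C1 share the double bond and each carries a methyl group, and C2 carries a hydrogen and the dimethoxymethyl group. C2 is bonded to C8 and to C1.

B: And what does the drawing change?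

A: C8-C2 breaks on both paths. C5-C1 drops to a single bond, C1-C2 rises to a double bond, and C8-C5 rises to a double bond, leaving C8 with one double bond to C5 and one to oxygen.

B: Then both paths break the same bond. How do they differ?

A: By name: the two open chains have the same bonds, and the alkene at C1-C2 is E on one path and Z on the other.

B: That leaves open questions. How far has C8-C2 come at each transition state, and which barrier goes with which alkene?

A: Two terms for what comes next: by bond order is meant the Wiberg bond order in the IAO basis, by charge the IAO charge, at B3LYP-D3(BJ)/def2-SVP. The calculation finds that C8-C2 has covered 65% of the way to its product bond order at the Z-alkene transition state. On the E-alkene path, C8-C2 has covered 59% of the way to its product bond order at the E-alkene transition state.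

B: And the barriers?

A: One convention for the energies: unless something else is named, an energy here is an electronic energy at ωB97M-V/def2-TZVP on geometries from B3LYP-D3(BJ)/def2-SVP in the gas phase, and a barrier is counted from the reactant at its lowest located minimum. As computed, going from the Z-alkene path to the E-alkene path lowers the barrier in electronic energy above the reactant at its lowest located minimum at ωB97M-V/def2-TZVP//B3LYP-D3(BJ)/def2-SVP in the gas phase by 2.5 kcal/mol, from 32.4 kcal/mol to 29.9 kcal/mol. The E-alkene path is favoured over the Z-alkene path, of the paths computed.

B: Do the two products differ in energy as well?

A: Computed from reactant to product on each path, the reaction energy in electronic energy between the reactant and the product, each at its lowest located minimum at ωB97M-V/def2-TZVP//B3LYP-D3(BJ)/def2-SVP in the gas phase on the Z-alkene path, 7.9 kcal/mol, and that on the E-alkene path, 7.6 kcal/mol, are about the same.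

B: Then what sets the two transition states apart? Where does each stand along its path?

A: The Z-alkene transition state is late, and the E-alkene transition state is central.

B: C8 and C2 are the two ends of the breaking bond. What charges do they carry at these points?

A: In the optimised structures, the charge on C8 at the Z-alkene transition state, 0.41 e, is more positive than that at the E-alkene transition state, 0.38 e. At the other end of the bond, the charge on C2 at the Z-alkene transition state, -0.27 e, and that at the E-alkene transition state, -0.26 e, are about the same.

B: One last question: what gap do the geometry's own energies give?

A: In the calculation, the barrier in electronic energy above the reactant at its lowest located minimum at B3LYP-D3(BJ)/def2-SVP in the gas phase on the E-alkene path, 27.7 kcal/mol, is lower than that on the Z-alkene path, 30.1 kcal/mol.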